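Read from the drawing, one imine carbon carries a formyl group on one side and an amide group on the other: `[H]/N=[C:6](\[CH:7]=O)[C:8](N)=O>>N[CH:8]=O.N=[C:6]=[C:7]=O`.

The bonds that change in this step: a carbon-hydrogen bond forms, a carbon-carbon bond breaks, a carbon-hydrogen bond breaks and a carbon-carbon single bond becomes a double bond; the members of its class, steps that start from one molecule, drawn from two public data sets and recomputed here, share this pattern. Of a structure only the changing bonds, and which of them have an atom in common, decide on membership; 10 non-hydrogen atoms is the largest member's size.

What is the reactant? `[H]/N=[C:6](\[CH:7]=O)[C:8](N)=O` is a single neutral molecule with three carbons in a row, C7, C6 and C8. C6 is the middle carbon, and it bears a double bond to an imine nitrogen that carries one hydrogen.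

What stands on either side of C6? C7 is an aldehyde carbon, with a double bond to oxygen and the hydrogen H7. C8 is an amide carbon, with a double bond to oxygen and an amino group. H7 is the one hydrogen on carbon anywhere in the molecule.

Which bonds change? C7-H7 breaks and C8-H7 forms. C8-C6, the bond between the amide carbon and the imine carbon, breaks as well. C6-C7, drawn single in the reactant, rises to a double bond. At the saddle point the reacting atoms C8, C6, C7 and H7 form a ring of four atoms.

What is new in the products? One molecule is formamide, `N[CH:8]=O`, where C8 now bears the former H7. The other is `N=[C:6]=[C:7]=O`, where C7 now bears only its oxygen and C6.

Both barriers are electronic energies in the gas phase, counted from the minimum at the reactant end of the path, on geometries from B3LYP-D3(BJ)/def2-SVP.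

From M06-2X/def2-TZVP to ωB97M-V/def2-TZVP this step's barrier goes from 93.0 kcal/mol to 92.8 kcal/mol: by -0.2 kcal/mol. That move has a median of +0.2 kcal/mol in its class (309 steps computed alike) and runs from -1.6 kcal/mol to +1.3 kcal/mol in eight of ten: this step lies inside that span. A small median move, +0.2 kcal/mol: the allowance is what to mind; what carries over to a next step computed alike is the barrier at M06-2X/def2-TZVP plus the class's median, with an allowance of 1.8 kcal/mol, as an estimate of the barrier at ωB97M-V/def2-TZVP: of the steps counted, eight of ten or more bear that out. If nothing is added, this step's barrier at M06-2X/def2-TZVP is 0.2 kcal/mol off the one at ωB97M-V/def2-TZVP; the class's median added gives a sum of 93.2 kcal/mol, 0.4 kcal/mol away: within the allowance; on this step the median added makes the miss larger, not smaller. This step belongs to the 309 steps counted.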